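Notes for later, one step, as drawn: `C[S@:9](=O)[O:7][CH2:8][CH:1]=[CH2:4]>>C[S@@:9](=O)([CH2:4][CH:1]=[CH2:8])=[O:7]`.

On first sight of these structures the forecaster pictured S9, O7, C8, C1 and C4 as one five-membered cyclic array. As drawn, from left to right, this step is a [2,3] rearrangement of an allyl sulfinate to an allyl sulfone.

Reading the drawing slowly: on the left, S9 carries a methyl group, a doubly bonded oxygen and O7. O7 is joined to C8, and the chain runs on through C1 to C4, with the double bond between C1 and C4. On the right, S9 is bonded to C4 and O7 is drawn double to S9, while the chain's double bond sits between C1 and C8. So C4-S9 forms and C8-O7 breaks.

The forecaster reasoned that the lone pair on S9 would attack C4 as C8-O7 stretched and broke. It argued that S9 should be a good nucleophile and that O7 should be a reasonable leaving group. The forecaster judged that the product side would be clearly downhill, and it thought this should pull the transition state toward the reactant. The forecaster concluded that forming a long bond while stretching a short one would leave both bonds substantially partial. The forecaster guessed a length for each of the two changing bonds. It expected a central transition state, because the bond changes should be balanced. The forecaster assumed that allyl sulfinates of this kind would rearrange at moderately elevated temperature without catalysis, and it inferred its gas-phase barrier for a unimolecular cyclic process of this size from that.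

Now the calculation, beginning with the shape of the route: the path has a single stage. Start with the breaking bond. It begins at a C8-O7 distance of 1.43 Å at the reactant end of the path, and the optimised saddle point has a C8-O7 distance of 2.07 Å at the transition state. The forecast of 2.00 Å for C8-O7 was 0.07 Å too short, which counts as a hit.

The forming bond comes from the other direction. Its target is a C4-S9 distance of 1.83 Å at the product end of the path, and the saddle point stands at a C4-S9 distance of 2.52 Å at the transition state. The forecast of 2.40 Å for C4-S9 was 0.12 Å too short, which counts as a hit.

A note on the scale for what comes next: the bond orders are of Wiberg's kind, in the IAO basis and the charges are IAO charges, at B3LYP-D3(BJ)/def2-SVP. The saddle point carries a C8-O7 bond order of 0.35 at the transition state and a C4-S9 bond order of 0.24. Alongside these, the allyl chain and the link from sulfur to oxygen have a C1-C8 bond order of 1.44, a C4-C1 bond order of 1.50 and an O7-S9 bond order of 1.02.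

How far have the two main bonds come? Here C8-O7 has made 63% of its change in bond order, and C4-S9 has made 31% of its change in bond order. These two changes are less balanced than the forecaster expected. The two forming and breaking bonds have made 47% of their change in bond order on average. The blind forecast that the transition state would be central holds: this is a central transition state.

On the two bonds side by side, at the transition state, C8-O7 is further along than C4-S9. Along the path C4-S9 lags behind C8-O7. The motion across the saddle has a single imaginary frequency of 332i cm-1. Of the stretching of the two forming and breaking bonds in the imaginary mode, C8-O7 makes up 83%.

Charges next, each beside its reactant value. The oxygen carries -0.57 e on O7 at the reactant end of the path and -0.75 e on O7 at the transition state. The sulfur has 1.23 e on S9 at the reactant end of the path and 1.45 e on S9 at the transition state. At the carbon that lets go of oxygen, the values are -0.05 e on C8 at the reactant end of the path and -0.12 e on C8 at the transition state. At the carbon that sulfur attacks, they are -0.27 e on C4 at the reactant end of the path and -0.25 e on C4 at the transition state.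

Energies from here on: energies are given in free energy (harmonic, 1 M) at ωB97M-V/def2-TZVP//B3LYP-D3(BJ)/def2-SVP in the gas phase, unless something else is named, and a barrier is counted from the reactant at its lowest located minimum. The whole step comes with a -12.1 kcal/mol reaction energy in free energy (harmonic, 1 M) between the separate, relaxed molecules of the two sides at ωB97M-V/def2-TZVP//B3LYP-D3(BJ)/def2-SVP in the gas phase.

What does a surrounding medium do to the climb? Going from the gas phase to a conductor-like polarizable continuum model of acetonitrile at B3LYP-D3(BJ)/def2-SVP, in electronic energy, lowers the barrier, counted from the reactant at its lowest located minimum, by 3.1 kcal/mol. With the second model of that medium, going from the gas phase to the SMD (solvation model based on density) continuum model of acetonitrile at B3LYP-D3(BJ)/def2-SVP, in electronic energy, lowers the barrier, counted from the reactant at its lowest located minimum, by 2.2 kcal/mol. Going from the gas phase to a conductor-like polarizable continuum model of toluene at B3LYP-D3(BJ)/def2-SVP, in electronic energy, lowers the barrier, counted from the reactant at its lowest located minimum, by 1.7 kcal/mol. Going from the gas phase to the SMD (solvation model based on density) continuum model of toluene at B3LYP-D3(BJ)/def2-SVP, in electronic energy, moves the barrier, counted from the reactant at its lowest located minimum, by 1.0 kcal/mol, which counts as about the same.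

Now the climb itself, across the methods. On the geometries optimised at B3LYP-D3(BJ)/def2-SVP, the saddle point's and those of the minima on both sides, the barrier in free energy (harmonic, 1 M) above the reactant at its lowest located minimum in the gas phase comes to 35.3 kcal/mol at B3LYP-D3(BJ)/def2-SVP, 33.4 kcal/mol at B3LYP/6-31G(d), 41.0 kcal/mol at M06-2X/6-311+G(d,p), 41.8 kcal/mol at ωB97X-D/def2-SVP and 35.8 kcal/mol at ωB97M-V/def2-TZVP. The blind forecast of 27.0 kcal/mol for the barrier in free energy (harmonic, 1 M) above the reactant at its lowest located minimum at ωB97M-V/def2-TZVP//B3LYP-D3(BJ)/def2-SVP in the gas phase was 8.8 kcal/mol too low.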